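In `CC(C)=[C:9]1[O:6][C:3](=O)[C@H:7]1c1ccoc1>>CC(C)=[C:9]=[O:6].O=[C:3]=[CH:7]c1ccoc1`, the bonds that have to be broken are C7-C9 and C3-O6, and the bonds that have to be made are the second bonds of C7-C3 and O6-C9. As drawn, from left to right, this step is a [2+2] cycloreversion of a 4-alkylidene beta-lactone to two ketenes. The reactant `CC(C)=[C:9]1[O:6][C:3](=O)[C@H:7]1c1ccoc1` is built on a four-membered ring of C3, O6, C9 and C7, which holds one oxygen and three carbons. C3 is the lactone carbonyl carbon: it bears an oxygen outside the ring by a double bond and has single bonds to O6 and C7. O6 is the ring oxygen, with single bonds to C3 and C9. C9 carries no hydrogen: it has single bonds to O6 and C7 and, outside the ring, a double bond to a carbon bearing two methyl groups. C7 is the one stereocentre of the ring, and it bears a hydrogen and a furan ring, attached through a beta carbon of the furan. The two bonds that break lie opposite each other in the four-membered ring and share no atom, and the ring divides into the pair C3 and C7 and the pair O6 and C9. In `CC(C)=[C:9]=[O:6]`, C9 has double bonds to O6 and to the carbon with the two methyl groups, and O6 has become a terminal oxygen. In `O=[C:3]=[CH:7]c1ccoc1`, C3 has double bonds to C7 and to its carbonyl oxygen, while C7 keeps its hydrogen and the furan ring and is no longer a stereocentre. Both barriers are electronic energies in the gas phase, counted from the reactant at its lowest located minimum, on geometries from B3LYP-D3(BJ)/def2-SVP. This step's barrier is 52.9 kcal/mol at B3LYP/def2-SVP and 52.0 kcal/mol at B3LYP-D3(BJ)/def2-SVP: it moves by -0.9 kcal/mol. Among the 42 steps of its class computed alike the median move is -1.3 kcal/mol; between -1.9 kcal/mol and -1.0 kcal/mol lie eight of ten: this step lies over the upper end of that span. In eight of ten or more of these steps the class's median, added to the barrier at B3LYP/def2-SVP, gave the barrier at B3LYP-D3(BJ)/def2-SVP to within 0.6 kcal/mol: on a next step of the class computed alike allow for that much. For this step the sum is 51.6 kcal/mol and the barrier at B3LYP-D3(BJ)/def2-SVP 52.0 kcal/mol: 0.4 kcal/mol apart, within the allowance; that allowance is the span's longer side: a step can lie beyond the nearer end of the span and within the allowance; with nothing added the two barriers lie 0.9 kcal/mol apart; this step is itself among the 42 steps counted.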